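`CC(C)(C)[C:5]#[N+:8][N-:2]C.[CH:6]#[CH:3]`

Two bonds have to be made here, C5-C6 and N2-C3, and none has to be broken outright. Two existing bonds change their order as well: C5-N8, drawn as a triple bond in the nitrile imine, and C6-C3, the triple bond of the alkyne. The nitrile imine is `CC(C)(C)[C:5]#[N+:8][N-:2]C`. It carries a tert-butyl group on C5 and a methyl group on N2, with the formal plus charge on N8 and the formal minus charge on N2. So the chain C5, N8, N2 has two different ends: a carbon with no hydrogen on it and a nitrogen. The alkyne is `[CH:6]#[CH:3]`, with one hydrogen on each of C6 and C3. Its two ends are the same as drawn, so only one ring can come out of the pairing. The product is `Cn1ccc(C(C)(C)C)n1`, a five-membered ring with two neighbouring nitrogens. With the labels in place it reads `CC(C)(C)[c:5]1[n:8][n:2](C)[cH:3][cH:6]1`: C5 is bonded to N8 and C6, N2 to N8 and C3, and C6 to C3. The tert-butyl group is still on C5, the methyl group is still on N2, and C6 and C3 each keep their hydrogen.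

As drawn, from left to right, this step is a 1,3-dipolar cycloaddition of a nitrile imine to an alkyne.

A synthetic chemist looking at this wants a few plain answers. How many stages does the path have? Where on the path does the transition state lie? How high is it? Do the two new bonds change together or one after the other? And what is the energy of the whole step?

To follow all this I need an energy scale and a measure for each bond. What follows is electronic energy at B3LYP-D3(BJ)/def2-SVP in the gas phase wherever nothing else is named, with each barrier counted from the complex of the two partners. By bond order is meant the Wiberg bond order in the IAO basis.

The path has a single stage. Next comes the top of the climb. The transition state comes at 21% of the stretch of the path in which the bonds change. At that spot, look at the gap between C5 and C6 and the gap between N2 and C3: at 21% of the stretch of the path in which the bonds change the electronic energy at B3LYP-D3(BJ)/def2-SVP in the gas phase is 10.2 kcal/mol above the complex of the two partners, with C5-C6 at 2.38 Å (bond order 0.21), N2-C3 at 2.42 Å (0.19). Judged by how far the bond changes have come, the transition state is early. The climb comes out as a 10.2 kcal/mol barrier in electronic energy above the complex of the two partners at B3LYP-D3(BJ)/def2-SVP in the gas phase. Right beside it stands an 11.3 kcal/mol barrier in electronic energy above the complex of the two partners at ωB97M-V/def2-TZVP//B3LYP-D3(BJ)/def2-SVP in the gas phase.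

Now to how the two new bonds share the work. C5-C6 and N2-C3 are about equally far along at the transition state. Over the stretch as a whole, each has a midpoint of its own: C5-C6 reaches half of its change at 49% of the stretch of the path in which the bonds change, and N2-C3 reaches half of its change at 53% of that stretch.

Past the top, the same two gaps are again the thing to read: at 73% of the stretch of the path in which the bonds change the electronic energy at B3LYP-D3(BJ)/def2-SVP in the gas phase is 48.3 kcal/mol below the complex of the two partners, with C5-C6 at 1.68 Å (bond order 1.01), N2-C3 at 1.78 Å (0.91). At 73% of that stretch the path is not yet at its end: the energy there lies 58.2 kcal/mol above the minimum at the product end of the path. The step has a reaction energy of -106.5 kcal/mol in electronic energy between the minima at the two ends of the path at B3LYP-D3(BJ)/def2-SVP in the gas phase.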